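`CC(C)[C@@]1(C)C[C@H:3]2[CH:1]=[CH:4][C@@H:5]1[N:9]=[N:7]2`

Read off the drawing, C5 is bonded to a quaternary carbon that carries a methyl group and an isopropyl group, while C3 is bonded to a methylene carbon that leads to the same quaternary centre. C3 and C5 are the two bridgehead carbons: the nitrogen bridge N7-N9 joins them on one side, and C1 and C4, linked by a double bond, join them on the other. The reaction as drawn is `CC(C)[C@@]1(C)C[C@H:3]2[CH:1]=[CH:4][C@@H:5]1[N:9]=[N:7]2>>CC(C)[C@@]1(C)C[CH:3]=[CH:1][CH:4]=[CH:5]1.[N:7]#[N:9]`. As drawn, from left to right, this step is a retro-Diels-Alder loss of dinitrogen from the bicyclic adduct of an azine and an alkene. Two bonds break, C3-N7 and N9-C5. As drawn, C1-C4 drops to a single bond, C3-C1 and C5-C4 each rise to a double bond, and N7-N9 ends as the triple bond of dinitrogen.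

From these structures one would expect a strongly exothermic step, since dinitrogen should leave as a very stable fragment and the diene should emerge conjugated. The forecaster concluded that the transition state would resemble the reactant and would lie early. The forecaster reasoned that the C1-C4 double bond would let the electrons reorganize in a single cycle, which would lower the barrier. The forecaster argued that loosening N9-C5 would ease the pressure of the quaternary carbon on the C5 end of the bridge. It reasoned that the alkyl framework would stabilize any radical or partial-charge character at C5, and it expected N9-C5 to lengthen ahead of C3-N7. The forecaster expected no intermediate; it pictured one continuous departure of the nitrogen, so that the path would run in one stage.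

The level is B3LYP-D3(BJ)/def2-SVP in the gas phase, the energies are given in electronic energy and a barrier is counted from the minimum at the reactant end of the path, unless something else is named. By bond order is meant the Wiberg bond order in the IAO basis, by charge the IAO charge.

Look at C3 and C5: 4% into the stretch of the path in which the bonds change, the electronic energy at B3LYP-D3(BJ)/def2-SVP in the gas phase stands at 2.2 kcal/mol above the minimum at the reactant end of the path; C3-N7 is 1.60 Å long (bond order 0.85), N9-C5 is 1.62 Å long (0.85). Where does the transition state lie? The transition state is reached at 25% of the stretch of the path in which the bonds change. A second treatment of the same geometries gives a 10.5 kcal/mol barrier in electronic energy above the minimum at the reactant end of the path at ωB97M-V/def2-TZVP//B3LYP-D3(BJ)/def2-SVP in the gas phase. The path's own profile gives a 7.1 kcal/mol barrier in electronic energy above the minimum at the reactant end of the path at B3LYP-D3(BJ)/def2-SVP in the gas phase. The blind forecast of 22.0 kcal/mol for the barrier in electronic energy above the minimum at the reactant end of the path at B3LYP-D3(BJ)/def2-SVP in the gas phase was 14.9 kcal/mol too high. Regarding the place of the saddle point, the blind forecast that the transition state would be early holds: early or late is judged here by the bond orders: on average the two breaking bonds have come 37% of their way at the transition state (early under 40%, late over 60%), which makes it early; the place on the way, in per cent of the stretch, is a second measure.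

Do C3-N7 and N9-C5 change together or one after the other? The blind forecast that N9-C5 would change before C3-N7 along the path does not hold: along the path C3-N7 and N9-C5 change together. C3-N7 is half changed at 33% of the stretch of the path in which the bonds change, and N9-C5 is half changed at 34% of that stretch. As for the shape of the path, the blind forecast that the path would run in one stage holds: the path runs in one stage.

Now look again at C3 and C5: 75% into the stretch of the path in which the bonds change, the electronic energy at B3LYP-D3(BJ)/def2-SVP in the gas phase stands at 14.8 kcal/mol below the minimum at the reactant end of the path; C3-N7 is 2.36 Å long (bond order 0.10), N9-C5 is 2.30 Å long (0.11). The point at 75% of that stretch is not the path's end: its energy stands 22.1 kcal/mol above the minimum at the product end of the path. The calculation gives a reaction energy that comes to -36.9 kcal/mol in electronic energy between the minima at the two ends of the path at B3LYP-D3(BJ)/def2-SVP in the gas phase.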